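`C[C:5](=[O:4])[C:7](C(F)F)=[C:9]=[O:3].[CH:10]#[CH:8]>>C[c:5]1[o:4][cH:10][cH:8][c:9](=[O:3])[c:7]1C(F)F`

`C[C:5](=[O:4])[C:7](C(F)(F)F)=[C:9]=[O:3].[CH:10]#[CH:8]>>C[c:5]1[o:4][cH:10][cH:8][c:9](=[O:3])[c:7]1C(F)(F)F`

Read from left to right, both reactions drawn here are of one class: each is a [4+2] cycloaddition of an alpha-oxoketene with an alkyne to a 4H-pyran-4-one.

One group separates the two drawings: the difluoromethyl member has a difluoromethyl group on C7, and the trifluoromethyl member has a trifluoromethyl group there, with a third fluorine in place of that group's hydrogen. In each member, the alpha-oxoketene carries a methyl ketone, with carbonyl carbon C5 and oxygen O4. C5 is joined to C7, C7 is double-bonded to the ketene carbon C9, and C9 is double-bonded to O3. The partner in both reactions is acetylene, with a triple bond between C10 and C8.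

Two bonds form, O4-C10 and C9-C8. O4-C5 drops to a single bond, C7-C9 drops to a single bond, C5-C7 rises to a double bond, and C10-C8 drops to a double bond. The varied group sits on C7, an atom that gains no new neighbour. C7 stands next to C9, which gains the new bond to C8.

Each product is a pyranone. Its ring has six members, one of them oxygen. In this ring, C9 bears the carbonyl oxygen O3, C5 bears the methyl group, C7 bears the fluorinated group, and C10 and C8 each bear one hydrogen.

Every barrier below is computed at B3LYP-D3(BJ)/def2-SVP in the gas phase; both kinds of energy are computed on one set of geometries, optimised at B3LYP-D3(BJ)/def2-SVP, with the harmonic frequencies from there; gaps of 1.0 kcal/mol or less are left uncalled; for either member a barrier is the height above the separated molecules; for the free energies every molecule counts as an ideal gas at 1 atm and 298.15 K; from two separated molecules a barrier in free energy also counts the free motion that is lost when the two move as one at the saddle point, which the electronic energy leaves out.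

For the difluoromethyl member the barrier in electronic energy is 14.7 kcal/mol, for the trifluoromethyl member it is 15.1 kcal/mol: the two lie 0.4 kcal/mol apart, too close to call.

In free energy one finds a barrier of 28.7 kcal/mol for the difluoromethyl member and of 26.5 kcal/mol for the trifluoromethyl member; between the two lies a gap of 2.2 kcal/mol, the trifluoromethyl member being the lower.

The barriers move by +14.0 kcal/mol for the difluoromethyl member and by +11.4 kcal/mol for the trifluoromethyl member between electronic energy and free energy: the gap (the trifluoromethyl member's barrier less the difluoromethyl member's) goes from +0.4 kcal/mol to -2.2 kcal/mol and so moves by 2.6 kcal/mol.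

Among 299 counted pairs that 216 reactions of the class form, a barrier's move has a median size of 12.7 kcal/mol, a gap's move one of 0.5 kcal/mol, and eight of ten gaps move by no more than 0.8 kcal/mol; among the 196 pairs with a called gap in electronic energy the order is the same in free energy for 170, the other way round for none and too close to call for 26; the count takes in this pair too.

If a further pair of this class is in question, the estimate of the gap in free energy is the gap in electronic energy, to within 0.8 kcal/mol in eight cases of ten; against a gap's 0.5 kcal/mol, a barrier's own median move is 12.7 kcal/mol: twice as much or more; none of these numbers says how accurate the harmonic treatment is.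

Here the gap moves by 2.6 kcal/mol, which is beyond the allowance of 0.8 kcal/mol; too close to call in electronic energy, the pair's order is called in free energy: the trifluoromethyl member has the lower barrier.

How often such an estimate holds was counted on some computed cases of the class; for further cases it may hold less often.

Outside that comparison, on the same geometries, the more reliable ωB97M-V/def2-TZVP gives electronic barriers of 21.8 kcal/mol for the difluoromethyl member and 22.4 kcal/mol for the trifluoromethyl member.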